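A: The forecaster pictured one rearrangement the moment it saw the structures. Here they are: `C#[C:3][O:2]C/[C:7](O)=[C:9](/C)O>>C#[C:3][C@@:9](C)(O)[C@@:7]1(O)C[O:2]1`. It reasoned that C3 would pass from O2 to C9 and that O2 would close onto C7.

B: What does the product hold as drawn?

A: The product as drawn holds a three-membered ring with one oxygen in it, and the carbon-carbon double bond of the reactant is gone.

B: What did the forecaster make of the cost of all that?

A: It expected O2-C3 to be a strong bond to break, since a bond to an alkyne carbon should have high s-character behind it. It reasoned that closing the small ring would cost energy and that losing the double bond would add to the bill. It expected the product to be at best slightly more stable than the reactant. It thought the two hydroxyl groups would help only a little. The forecaster reasoned its way from those costs to a figure for the barrier.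

B: And where did it put the saddle along the path?

A: It expected a late transition state, since closing the small ring and a step with so little energy to give should both push the saddle toward the product.

B: Which lengths went with that?

A: It guessed that the new C9-C3 bond should still be long at the saddle. It reasoned that C7-O2 would be somewhat shorter, since oxygen should be the smaller partner and its closure should trail the carbon transfer only slightly.

B: What does the calculation give for the climb?

A: What follows is electronic energy at ωB97M-V/def2-TZVP on geometries from B3LYP-D3(BJ)/def2-SVP in the gas phase wherever nothing else is named, with each barrier counted from the minimum at the reactant end of the path. The climb comes out as a 56.8 kcal/mol barrier in electronic energy above the minimum at the reactant end of the path at ωB97M-V/def2-TZVP//B3LYP-D3(BJ)/def2-SVP in the gas phase. The blind forecast of 42.0 kcal/mol for the barrier in electronic energy above the minimum at the reactant end of the path at ωB97M-V/def2-TZVP//B3LYP-D3(BJ)/def2-SVP in the gas phase came out 14.8 kcal/mol too low. The step as a whole has a reaction energy of -4.7 kcal/mol in electronic energy between the minima at the two ends of the path at ωB97M-V/def2-TZVP//B3LYP-D3(BJ)/def2-SVP in the gas phase.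

B: Now the carbon transfer. What does the geometry of the saddle look like?

A: The optimised saddle has C9-C3 measuring 1.52 Å at the transition state. The forecast of 2.15 Å for C9-C3 came out 0.63 Å too long. On the product side comes C9-C3 measuring 1.48 Å at the product end of the path.

B: And the ring closure?

A: The same structure has C7-O2 measuring 1.99 Å at the transition state. For this contact, the forecast of 1.95 Å for C7-O2 came out 0.04 Å too short, which counts as a hit. The ring in the product comes with C7-O2 measuring 1.40 Å at the product end of the path.

B: What of the bond that breaks?

A: It starts with O2-C3 measuring 1.30 Å at the reactant end of the path and reaches O2-C3 measuring 1.66 Å at the transition state. O2-C3 at the transition state, 1.66 Å, is shorter than C7-O2, 1.99 Å.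

B: What moves in the mode that crosses the saddle?

A: The saddle has a single imaginary frequency of 560i cm-1. O2-C3 makes up 79% of the stretching of the three forming and breaking bonds in the imaginary mode. Beside it, C7-O2 makes up 19% of the stretching of the three forming and breaking bonds in the imaginary mode, and C9-C3 makes up 3% of the stretching of the three forming and breaking bonds in the imaginary mode.

B: And the charges on the atoms that change partners?

A: The bond orders are of Wiberg's kind, in the IAO basis and the charges are IAO charges, at B3LYP-D3(BJ)/def2-SVP. O2 carries -0.30 e on O2 at the reactant end of the path and then -0.40 e on O2 at the transition state. C7 carries 0.11 e on C7 at the reactant end of the path and then 0.38 e on C7 at the transition state. C3 carries 0.15 e on C3 at the reactant end of the path and then 0.03 e on C3 at the transition state.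

B: How far has each bond come at the saddle?

A: The saddle holds a bond order of 0.94 for C9-C3, a bond order of 0.32 for C7-O2 and a bond order of 0.57 for O2-C3. C9-C3 has made 93% of its change in bond order. Next, C7-O2 has made 33% of its change in bond order, and O2-C3 has made 51% of its change in bond order. C7-O2 thus trails C9-C3 by more than the forecaster expected, and the guess that it would be the shorter of the two at the saddle does not hold. On average the three forming and breaking bonds stand at 59% of their change in bond order. On the look of the saddle, the blind forecast that the transition state would be late does not hold: the transition state is central.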